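`CO[B:5](OC)[CH2:1][CH:8]=[CH2:2].CC[CH:7]=[O:9]`

The bonds to make and break, C2-C7, B5-O9 and C1-B5, can be read off this drawing: `CO[B:5](OC)[CH2:1][CH:8]=[CH2:2].CC[CH:7]=[O:9]>>CC[C@H:7]([CH2:2][CH:8]=[CH2:1])[O:9][B:5](OC)OC`. As drawn, from left to right, this step is an allylboration of an aldehyde. On the left stand two molecules. One is the dimethyl allyl boronate `[CH2:2]=[CH:8][CH2:1][B:5](OC)OC`: boron B5 carries two methoxy groups and a three-carbon allyl chain, joined through its methylene end C1, with C8 in the middle and the terminal alkene carbon C2 at the other end. The other is propanal, `CC[CH:7]=[O:9]`, whose carbonyl carbon C7 bears an ethyl group and a hydrogen and is double-bonded to the oxygen O9. On the right stands a single molecule, the borate ester `[CH2:1]=[CH:8][CH2:2][C@@H:7](CC)[O:9][B:5](OC)OC`. C2-C7 forms, a new carbon-carbon bond between the alkene end of the allyl chain and the carbonyl carbon. B5-O9 forms, and C1-B5 breaks. O9-C7 drops to a single bond, C2-C8 drops to a single bond, and C8-C1 rises to a double bond, which gives a terminal alkene at the end of the chain that has lost its boron. In the product, C7 carries four different groups: ethyl, hydrogen, O9 and the chain through C2. It is a stereocentre, drawn as one configuration. Boron there carries three oxygens: O9 and those of the two methoxy groups. A reaction energy is the difference between the separate, relaxed molecules of the two sides; the energies are electronic, in the gas phase; both levels are run on one set of geometries, from B3LYP-D3(BJ)/def2-SVP. This step's reaction energy is -44.4 kcal/mol at B3LYP-D3(BJ)/def2-SVP and -39.5 kcal/mol at B3LYP-D3(BJ)/def2-TZVP: a shift of +4.9 kcal/mol. In this class, with 98 steps counted, the median shift is +6.1 kcal/mol and eight of ten fall between +5.1 kcal/mol and +6.9 kcal/mol; this step is among those counted and lies under that span. With a further step of this class in hand, the reaction energy at B3LYP-D3(BJ)/def2-TZVP is estimated as the one at B3LYP-D3(BJ)/def2-SVP plus 6.1 kcal/mol, with a margin of 1.0 kcal/mol, that span's farthest reach from its median; it is the shift's spread that the margin measures: how near either level comes to the true value is another matter. This step by the rule: -44.4 kcal/mol plus 6.1 kcal/mol comes to -38.3 kcal/mol; the calculation at B3LYP-D3(BJ)/def2-TZVP has -39.5 kcal/mol; the difference, 1.2 kcal/mol, is outside the margin.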